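`[H]/[N:4]=[C:8](\N)[CH2:1][CH:9](N=C)[CH3:2]`

Six atoms make up the ring in which everything happens here: N4, C8, C1, C9, C2 and H2. In the starting material `[H]/[N:4]=[C:8](\N)[CH2:1][CH:9](N=C)[CH3:2]` five of them are already linked in a chain, N4 to C8, C8 to C1, C1 to C9 and C9 to C2, and H2 sits on C2 as one hydrogen of the methyl group. The ring is closed only by the contact between H2 and the imine nitrogen N4 of the amidine end.

Reading the products off the drawing is simple bookkeeping. N4-H2 forms. H2-C2 breaks. C1-C9 breaks, and that cut divides the chain into two molecules. C9-C2 rises to a double bond, which gives the vinyl imine `C=CN=C`. C8-C1 rises to a double bond and C8-N4 drops to a single bond, which gives the diamino alkene `C=C(N)N`. Written as one line, the step is `[H]/[N:4]=[C:8](\N)[CH2:1][CH:9](N=C)[CH3:2]>>C=N[CH:9]=[CH2:2].N[C:8]([NH2:4])=[CH2:1]`.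

The drawing leaves several things open. Do the hydrogen transfer and the carbon-carbon cleavage happen in one go, or is there a pause between them? Where on the way does the top of the hill lie? How high is it?

Two conventions are needed for what comes next. For the bonds, the bond orders are of Wiberg's kind, in the IAO basis. For the energies, energies are given in electronic energy at B3LYP-D3(BJ)/def2-SVP in the gas phase, unless something else is named, and a barrier is counted from the minimum at the reactant end of the path.

On the question of a pause, the calculation finds that along the path the bonds change in one stage.

Now walk along the path from the reactant end and stop near the middle, where the thing to look at is the position of H2 between its old carbon and its new nitrogen, and the gap opening in the chain. The calculation gives the following there: at 51% of the stretch of the path in which the bonds change the electronic energy at B3LYP-D3(BJ)/def2-SVP in the gas phase is 56.0 kcal/mol above the minimum at the reactant end of the path, with N4-H2 at 1.21 Å (bond order 0.55), H2-C2 at 1.50 Å (0.36), C1-C9 at 2.06 Å (0.51).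

Where is the top from here? According to the calculation, the transition state lies at 52% of the stretch of the path in which the bonds change. How do the two breaking bonds compare at that place? The bond orders say that at the transition state, H2-C2 is further along than C1-C9. As for the character of the saddle point, judged by how far the bond changes have come, the transition state is late.

Move on toward the product end. The things to check are whether H2 has settled on N4 and how much contact remains between the two fragments across the cut in the chain. In the calculation, at 76% of the stretch of the path in which the bonds change the electronic energy at B3LYP-D3(BJ)/def2-SVP in the gas phase is 49.4 kcal/mol above the minimum at the reactant end of the path, with N4-H2 at 1.03 Å (bond order 0.82), H2-C2 at 1.89 Å (0.08), C1-C9 at 2.31 Å (0.18).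

That leaves the height, the number a chemist planning this fragmentation asks for. The climb along this path comes out as a 56.1 kcal/mol barrier in electronic energy above the minimum at the reactant end of the path at B3LYP-D3(BJ)/def2-SVP in the gas phase. A second energy evaluation on the same geometries gives a 62.7 kcal/mol barrier in electronic energy above the minimum at the reactant end of the path at ωB97M-V/def2-TZVP//B3LYP-D3(BJ)/def2-SVP in the gas phase.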